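`CC(C)(C)[CH:2]=[N+:5]=[N-:3].C[C:9]#[C:1]Br`

Two bonds have to be made, C2-C9 and N3-C1, and you can find all four of their atoms in this reaction: `CC(C)(C)[CH:2]=[N+:5]=[N-:3].C[C:9]#[C:1]Br>>CC(C)(C)[C@@H:2]1[N:5]=[N:3][C:1](Br)=[C:9]1C`. The step drawn here, read from left to right, is a 1,3-dipolar cycloaddition of a diazo compound to an alkyne. Does anything have to break outright? As drawn, no: every atom of both molecules stays in the product.

Take the left-hand molecule. What is it? It is a chain of three atoms, C2, N5 and N3, with a double bond from C2 to N5 and another from N5 to N3. N5 carries the formal positive charge and N3 the formal negative charge. C2 bears one hydrogen and a tert-butyl group. And the other molecule? It has a triple bond between C9 and C1, with a methyl group on C9 and a bromine atom on C1.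

Which end goes to which? As drawn, C2 joins C9 and N3 joins C1, so the carbon with the bromine is bonded to nitrogen and the carbon with the methyl group is bonded to the carbon with the tert-butyl group. What becomes of the bonds already there? C2-N5 drops to a single bond, and the triple bond C9-C1 drops to a double bond. Between N5 and N3 the drawing shows a double bond on both sides of the arrow. At the saddle point the reacting atoms form a ring of five atoms: C2, C9, C1, N3 and N5.

And what do you have on the right? The product is a neutral five-membered ring, and C2 is now a stereocentre, holding its hydrogen and its tert-butyl group.

Gas phase, electronic energies, barriers from the separated molecules; the geometries come from B3LYP-D3(BJ)/def2-SVP. Between B3LYP/def2-SVP and B3LYP-D3(BJ)/def2-SVP this step's barrier moves by -8.4 kcal/mol: from 21.9 kcal/mol to 13.5 kcal/mol. In its class, 226 steps computed alike, the same change comes to -7.9 kcal/mol in the median and to between -9.7 kcal/mol and -6.2 kcal/mol in eight of ten: this step lies inside that span. A next step of this class computed alike: its barrier at B3LYP/def2-SVP plus the class's median, give or take 1.8 kcal/mol, is what to expect at B3LYP-D3(BJ)/def2-SVP: it held in eight of ten or more of these steps. On this step itself 21.9 kcal/mol with the median added gives 14.0 kcal/mol, 0.5 kcal/mol from the 13.5 kcal/mol at B3LYP-D3(BJ)/def2-SVP: within that allowance; without the median added the miss is 8.4 kcal/mol; this step is itself among the 226 steps counted.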